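The step is drawn as `C[C:1](=[O:6])[C@@H:3](C(F)(F)F)[SiH:5](C)C>>C/[C:1]([O:6][SiH:5](C)C)=[CH:3]/C(F)(F)F`. The step drawn here, read from left to right, is a 1,3-shift of a silyl group from carbon to oxygen. The reactant `C[C:1](=[O:6])[C@H:3]([SiH:5](C)C)C(F)(F)F` is a ketone. Its carbonyl carbon C1 carries a methyl group, a double bond to O6 and a single bond to C3. C3 is a stereocentre with four different partners: C1, one hydrogen, a trifluoromethyl group and the silicon atom Si5. Si5 bears one hydrogen and two methyl groups; it is the silicon of a dimethylsilyl group. The product `C/[C:1](=[CH:3]/C(F)(F)F)[O:6][SiH:5](C)C` is a silyl enol ether. In it, O6 links C1 to Si5, and a carbon-carbon double bond joins C1 to C3. C1 carries the methyl group and O6, while C3 carries one hydrogen and the trifluoromethyl group. Across the double bond, the drawing places the methyl group on C1 trans to the trifluoromethyl group on C3. Si5 passes from C3 to O6: Si5-O6 is a new bond on the product side, and Si5-C3 is lost. C1-O6 drops to a single bond, and C3-C1 rises to a double bond. All energies are electronic energies in the gas phase; reaction energies are differences between the reactant and the product, each at its lowest located minimum; both levels are run on one set of geometries, from B3LYP-D3(BJ)/def2-SVP. At M06-2X/def2-TZVP this step's reaction energy is -11.7 kcal/mol; at ωB97M-V/def2-TZVP it is -9.4 kcal/mol, a shift of +2.3 kcal/mol. Within the class, over 203 counted steps, the shift has a median of +2.9 kcal/mol, eight of ten from +2.5 kcal/mol to +3.4 kcal/mol; among those counted, this step lies under that span. For a further step of this class, the estimate of the reaction energy at ωB97M-V/def2-TZVP is the value at M06-2X/def2-TZVP plus 2.9 kcal/mol, give or take 0.5 kcal/mol, that span's farthest reach from its median; the margin tells how well the one level can stand in for the other in this class, not how accurate either is. Worked on this step, -11.7 kcal/mol plus 2.9 kcal/mol makes -8.8 kcal/mol; the value computed at ωB97M-V/def2-TZVP is -9.4 kcal/mol, 0.6 kcal/mol away, outside the margin.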